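`Br[c:5]1o[cH:7][cH:6][cH:1]1.CO/[CH:8]=[CH:4]/C=O`

Study notes, one step. Bromine sits on C5, right beside the oxygen of the five-membered ring, and C7, the other carbon on that oxygen, carries only hydrogen. In the open-chain partner the methoxy group sits on C8 and the formyl group on C4, the two ends of the C8-C4 double bond.

The reaction as drawn: `Br[c:5]1o[cH:7][cH:6][cH:1]1.CO/[CH:8]=[CH:4]/C=O>>CO[C@@H:8]1[C@@:5]2(Br)O[C@H:7]([CH:6]=[CH:1]2)[C@H:4]1C=O`

As drawn, from left to right, this step is a Diels-Alder reaction.

C5-C8 and C7-C4 form. C1-C6 rises to a double bond, while C5-C1, C6-C7 and C8-C4 each drop to a single bond. At the transition state the reacting atoms form a ring of six atoms.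

How hard should this be? The forecaster reasoned that the methoxy and formyl groups would largely spend their polarization on each other. That should make the alkene a weaker partner. The forecaster reasoned that the ring would pay a large price on giving up its stabilization as a conjugated ring. Both costs should show up in the barrier. For the overall energy, the forecaster reasoned that this same price would offset much of the gain from the two new carbon-carbon bonds.

What follows is electronic energy at ωB97M-V/def2-TZVP on geometries from B3LYP-D3(BJ)/def2-SVP in the gas phase, with each barrier counted from the separated molecules, wherever nothing else is named.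

The exo saddle point, with the formyl group s-cis to the C8-C4 double bond, stands at a barrier of 25.6 kcal/mol in electronic energy above the separated molecules at ωB97M-V/def2-TZVP//B3LYP-D3(BJ)/def2-SVP in the gas phase.

The blind forecast of 25.5 kcal/mol for the barrier in electronic energy above the separated molecules at ωB97M-V/def2-TZVP//B3LYP-D3(BJ)/def2-SVP in the gas phase was 0.1 kcal/mol too low, which counts as a hit.

Now the kinds of energy, one at a time. Zero-point energy brings a barrier of 26.1 kcal/mol in electronic energy with zero-point energy above the separated molecules at ωB97M-V/def2-TZVP//B3LYP-D3(BJ)/def2-SVP in the gas phase.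

The enthalpy of activation is the heat content of the saddle point minus that of the starting point at a given temperature: electronic energy plus zero-point energy, thermal motion and a pressure-volume term.

Here that comes to a barrier of 25.6 kcal/mol in enthalpy above the separated molecules at ωB97M-V/def2-TZVP//B3LYP-D3(BJ)/def2-SVP in the gas phase.

Free energy gives a barrier of 39.5 kcal/mol in free energy (harmonic, 1 atm) above the separated molecules at ωB97M-V/def2-TZVP//B3LYP-D3(BJ)/def2-SVP in the gas phase.

Treating the low modes differently gives a barrier of 40.0 kcal/mol in free energy (low modes after Grimme, 1 atm) above the separated molecules at ωB97M-V/def2-TZVP//B3LYP-D3(BJ)/def2-SVP in the gas phase.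

The other standard state comes with a barrier of 37.6 kcal/mol in free energy (harmonic, 1 M) above the separated molecules at ωB97M-V/def2-TZVP//B3LYP-D3(BJ)/def2-SVP in the gas phase, and with the Grimme treatment it comes with a barrier of 38.1 kcal/mol in free energy (low modes after Grimme, 1 M) above the separated molecules at ωB97M-V/def2-TZVP//B3LYP-D3(BJ)/def2-SVP in the gas phase.

Next, where the count begins. The two partners also form a complex, which is the minimum at the reactant end of the path. From that minimum the climb comes to a barrier of 27.3 kcal/mol in electronic energy above the complex of the two partners at ωB97M-V/def2-TZVP//B3LYP-D3(BJ)/def2-SVP in the gas phase.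

On the same footing, the Grimme free energy shows a barrier of 29.5 kcal/mol in free energy (low modes after Grimme, 1 atm) above the complex of the two partners at ωB97M-V/def2-TZVP//B3LYP-D3(BJ)/def2-SVP in the gas phase.

Last, where the step leads.

The step shows a reaction energy of -5.6 kcal/mol in electronic energy between the minima at the two ends of the path at ωB97M-V/def2-TZVP//B3LYP-D3(BJ)/def2-SVP in the gas phase.

It also carries a reaction energy of 2.3 kcal/mol in electronic energy between the minima at the two ends of the path at B3LYP-D3(BJ)/def2-SVP in the gas phase.

The calculation adds a reaction energy of -7.2 kcal/mol in electronic energy between the separate, relaxed molecules of the two sides at ωB97M-V/def2-TZVP//B3LYP-D3(BJ)/def2-SVP in the gas phase.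

On the reaction energy, the blind forecast of -8.0 kcal/mol for the reaction energy in electronic energy between the separate, relaxed molecules of the two sides at ωB97M-V/def2-TZVP//B3LYP-D3(BJ)/def2-SVP in the gas phase was 0.8 kcal/mol too low, which counts as a hit.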